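`[CH:6]#[CH:3].C1COC([S:1][OH:9])O1>>C1COC([S@:1]([CH:3]=[CH2:6])=[O:9])O1`

`[CH:6]#[CH:3].c1cncc([S:1][OH:9])c1>>c1cncc([S@:1]([CH:3]=[CH2:6])=[O:9])c1`

The pair shown is made of two reactions of a single class: each time, from left to right as drawn, a syn addition of a sulfenic acid to an alkyne over five centres, giving the vinyl sulfoxide.

Both reactions use the same alkyne and the same reacting end on the other partner. In the 1,3-dioxolan-2-yl member and the 3-pyridyl member alike, the left-hand side holds two molecules: the bare two-carbon alkyne, with C3 and C6 joined by a triple bond, and a sulfenic acid, in which sulfur S1 carries oxygen O9 and O9 carries hydrogen H9. The right-hand side of each is one molecule, a sulfoxide with a vinyl group on S1. It has two bonds that the left-hand side lacks, C3-S1 and C6-H9. The O9-H9 bond is gone. C6-C3 is drawn as a triple bond on the left and a double bond on the right, and the sulfur-oxygen bond is drawn single on the left and double on the right.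

The one group changed is the group on S1. In the 1,3-dioxolan-2-yl member it is a saturated five-membered ring with two oxygens, joined through the ring carbon between them. In the 3-pyridyl member it is a six-membered ring holding one nitrogen, joined through a ring carbon two bonds away from that nitrogen. On both sides of each reaction, this group sits directly on S1, an atom whose bonds change; the other ring atoms lie further off.

Right-hand side less left-hand side, taken between the separate, relaxed molecules of the two sides: that is either member's reaction energy; the four numbers rest on the structures optimised in the gas phase; two reaction energies within 1.0 kcal/mol of each other are too close to call; otherwise the more negative one is named as the lower; what is compared throughout is the electronic reaction energy at B3LYP-D3(BJ)/def2-SVP.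

Taken in the gas phase, the reaction energy is -28.1 kcal/mol in the 1,3-dioxolan-2-yl member's case and -25.9 kcal/mol in the 3-pyridyl member's; the difference comes to 2.2 kcal/mol, and the lower value belongs to the 1,3-dioxolan-2-yl member.

The 1,3-dioxolan-2-yl member has a reaction energy of -26.4 kcal/mol in a conductor-like polarizable continuum model of acetonitrile, the 3-pyridyl member one of -23.9 kcal/mol; the two differ by 2.5 kcal/mol, with the 1,3-dioxolan-2-yl member the lower.

The 3-pyridyl member's reaction energy less the 1,3-dioxolan-2-yl member's equals the energy of an exchange on paper, in which the 3-pyridyl member's reaction runs forwards and the 1,3-dioxolan-2-yl member's backwards.

The 1,3-dioxolan-2-yl member's reaction energy shifts by +1.7 kcal/mol between the gas phase and the conductor-like model of acetonitrile; the 3-pyridyl member's shifts by +2.0 kcal/mol; the difference between the two changes by 0.3 kcal/mol, from +2.2 kcal/mol to +2.5 kcal/mol.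

For this class the count runs over 279 pairs, which draw on 200 reactions: a reaction energy shifts by 0.9 kcal/mol in the median, a difference by 0.5 kcal/mol (sizes only); eight in ten differences change by 1.0 kcal/mol at most; of 191 pairs with a lower member in the gas phase, that member is still the lower in the conductor-like model of acetonitrile in 176, the other one in none, and the call is too close in 15; this pair was itself counted for the class.

For a pair of the class that was not counted, take the difference in the conductor-like model of acetonitrile to be its value in the gas phase: within 1.0 kcal/mol of that value eight times out of ten; the ranking is kept in 176 of 191 ranked pairs; single reaction energies are shifted more, but less than twice as much: 0.9 kcal/mol against 0.5 kcal/mol in the median; the accuracy of the continuum model is not what these counts test.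

In this pair the difference changes by 0.3 kcal/mol, within the rule's 1.0 kcal/mol; the 1,3-dioxolan-2-yl member stays the lower member, in the gas phase and in the conductor-like model of acetonitrile.

How often such an estimate holds was counted on some computed cases of the class; for further cases it may hold less often.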